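What is the barrier of this step, when one saddle point can be quoted as several numbers?

Start with the drawing: `O=[C:2]([N:3]=[N+:4]=[N-:6])[c:7]1ccccc1F>>[N:6]#[N:4].O=[C:2]=[N:3][c:7]1ccccc1F`. The carbonyl carbon C2 carries its oxygen, the ring carbon C7 and the azide chain through N3, and the ring has a fluorine on the carbon next to C7. Comparing the two sides, C7-N3 forms, C7-C2 breaks and N3-N4 breaks, while C2-N3 rises to a double bond and N4-N6 to a triple bond. N4 and N6 leave as dinitrogen. The step drawn here, read from left to right, is a Curtius rearrangement.

What would one expect from the structures alone? The forecaster reasoned that the main cost lay in loosening the azide framework and beginning to break N3-N4. It thought N3-N4 weak and mistook it for a single bond, though the bond is drawn double and has partial double-bond character. It judged the aryl group a good migrating group. The forecaster assumed the ortho fluorine to be a small effect. The forecaster inferred a figure for the barrier from these points. For the reaction energy, the forecaster reasoned that dinitrogen and the isocyanate would bring very strong bonds. Repeating its mistake about the bond order of N3-N4, it thought the reactant would give up only a carbon-carbon single bond and a weak nitrogen-nitrogen single bond. It concluded that the exchange should release energy.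

Now to the calculation: what follows is electronic energy at ωB97M-V/def2-TZVP on geometries from B3LYP-D3(BJ)/def2-SVP in the gas phase wherever nothing else is named, with each barrier counted from the reactant at its lowest located minimum. The saddle point stands at a barrier in electronic energy above the reactant at its lowest located minimum at ωB97M-V/def2-TZVP//B3LYP-D3(BJ)/def2-SVP in the gas phase that comes to 28.8 kcal/mol. For that height, the blind forecast of 27.0 kcal/mol for the barrier in electronic energy above the reactant at its lowest located minimum at ωB97M-V/def2-TZVP//B3LYP-D3(BJ)/def2-SVP in the gas phase lies 1.8 kcal/mol under the calculated value and counts as a hit.

That bare electronic figure is the first rung of a ladder. Next comes a barrier in electronic energy with zero-point energy above the reactant at its lowest located minimum at ωB97M-V/def2-TZVP//B3LYP-D3(BJ)/def2-SVP in the gas phase that comes to 25.7 kcal/mol. Enthalpy brings a barrier in enthalpy above the reactant at its lowest located minimum at ωB97M-V/def2-TZVP//B3LYP-D3(BJ)/def2-SVP in the gas phase that comes to 26.2 kcal/mol. The free energy then stands as a barrier in free energy (harmonic, 1 atm) above the reactant at its lowest located minimum at ωB97M-V/def2-TZVP//B3LYP-D3(BJ)/def2-SVP in the gas phase that comes to 24.9 kcal/mol. Treating the low modes after Grimme brings a barrier in free energy (low modes after Grimme, 1 atm) above the reactant at its lowest located minimum at ωB97M-V/def2-TZVP//B3LYP-D3(BJ)/def2-SVP in the gas phase that comes to 25.1 kcal/mol. The standard state of a free energy is the reference condition of each species, a fixed pressure for a gas and a fixed concentration for a dissolved species. With the standard state changed as well, the step has a barrier in free energy (low modes after Grimme, 1 M) above the reactant at its lowest located minimum at ωB97M-V/def2-TZVP//B3LYP-D3(BJ)/def2-SVP in the gas phase that comes to 25.1 kcal/mol.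

Up to here, every count began at the reactant's lowest minimum. The minimum at the reactant end of the path is a starting point of its own, and from there the calculation has a barrier in electronic energy above the minimum at the reactant end of the path at ωB97M-V/def2-TZVP//B3LYP-D3(BJ)/def2-SVP in the gas phase that comes to 28.8 kcal/mol.

And where does the step lead? The path ends with a -58.2 kcal/mol reaction energy in electronic energy between the minima at the two ends of the path at ωB97M-V/def2-TZVP//B3LYP-D3(BJ)/def2-SVP in the gas phase. The same two minima have a -49.9 kcal/mol reaction energy in electronic energy between the minima at the two ends of the path at B3LYP-D3(BJ)/def2-SVP in the gas phase. The two sides have a -56.7 kcal/mol reaction energy in electronic energy between the separate, relaxed molecules of the two sides at ωB97M-V/def2-TZVP//B3LYP-D3(BJ)/def2-SVP in the gas phase. The blind forecast of -45.0 kcal/mol for the reaction energy in electronic energy between the separate, relaxed molecules of the two sides at ωB97M-V/def2-TZVP//B3LYP-D3(BJ)/def2-SVP in the gas phase lies 11.7 kcal/mol over the calculated value.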